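A: The opening thought on seeing `C[C:6](=O)[C@:8]1(C)[CH:5]=[CH:3][C:2](C=O)=[CH:1]1>>C[C:6](=O)[C@H:5]1[C:8](C)=[CH:1][C:2](C=O)=[CH:3]1`: the acetyl group has moved one ring carbon along.

B: Read the drawing for me. What is bonded to what?

A: The ring has five carbons. Going round it, the atoms are C8, C5, C3, C2 and C1. In the reactant C8 carries a methyl group and the acetyl group, whose carbonyl carbon is C6, and C2 carries a formyl group. In the product C5 carries the acetyl group, and C8 keeps the methyl group. C6-C8 breaks and C6-C5 forms. C8-C1 and C3-C2 rise to double bonds, while C5-C3 and C2-C1 drop to single bonds.

A: The step drawn here, read from left to right, is a [1,5]-sigmatropic shift of an acyl group around a cyclopentadiene ring.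

B: What did the forecaster make of that, with only the structures to go on?

A: The forecaster pictured a bridged transition state with C6 sharing its bonding between C8 and C5.

B: And the height of the climb?

A: The forecaster reasoned that the carbonyl group could accept electron density from the diene in that bridged geometry. That donation should stabilise the bridge. The forecaster expected the formyl group on C2 to drain density from the diene. That drain should raise the barrier slightly.

B: Where on the path would the transition state stand?

A: The forecaster expected the product to lie somewhat lower, with the methyl group on a diene carbon. The forecaster judged the transition state central all the same.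

B: And the two lengths?

A: Both should be long and close to each other. The forecaster guessed C6-C8 to be slightly the shorter of the two.

B: Now the calculation. What does it find at the top of the path?

A: The optimised transition state has a single imaginary frequency of 484i cm-1. Along the path the bonds change in one stage.

B: How is that mode shared between the two bonds?

A: C6-C5 makes up 51% of the stretching of the two forming and breaking bonds in the imaginary mode, and C6-C8 makes up 49% of the stretching of the two forming and breaking bonds in the imaginary mode.

B: Take C6-C5 on its own.

A: The computed structures give a C6-C5 distance of 1.55 Å at the product end of the path and a C6-C5 distance of 1.94 Å at the transition state. The forecast of 2.20 Å for C6-C5 was 0.26 Å too long.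

B: The bond that breaks?

A: The computed path starts at a C6-C8 distance of 1.57 Å at the reactant end of the path and reaches a C6-C8 distance of 1.96 Å at the transition state. For the breaking partner, the forecast of 2.15 Å for C6-C8 was 0.19 Å too long. Side by side, C6-C5 at the transition state, 1.94 Å, and C6-C8, 1.96 Å, are about the same.

B: Lengths are one measure. How far have the bonds come?

A: The bond orders are of Wiberg's kind, in the IAO basis and the charges are IAO charges, at B3LYP-D3(BJ)/def2-SVP. The carbon C6 shows C6-C5 with a bond order of 0.40 at the transition state and C6-C8 with a bond order of 0.39. In the ring, one pair shows C8-C1 with a bond order of 1.34 and C3-C2 with a bond order of 1.34, the other C5-C3 with a bond order of 1.39 and C2-C1 with a bond order of 1.37.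

B: As a share of the whole change?

A: C6-C5 has made 42% of its change in bond order, and C6-C8 has made 58% of its change in bond order. On average the two forming and breaking bonds stand at 50% of their change in bond order, with a synchronicity of 0.84 at the transition state.

B: What kind of transition state is that?

A: The blind forecast that the transition state would be central holds: this is a central transition state.

B: That leaves the energies. Where do the two ends of the path lie?

A: What follows is free energy (harmonic, 1 atm) at PBE0-D3(BJ)/def2-TZVP on geometries from B3LYP-D3(BJ)/def2-SVP in the gas phase wherever nothing else is named, with each barrier counted from the minimum at the reactant end of the path. The step comes out with a reaction energy of -2.0 kcal/mol in free energy (harmonic, 1 atm) between the minima at the two ends of the path at PBE0-D3(BJ)/def2-TZVP//B3LYP-D3(BJ)/def2-SVP in the gas phase.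

B: And the climb from the reactant?

A: The calculation gives a barrier in free energy (harmonic, 1 atm) above the minimum at the reactant end of the path at PBE0-D3(BJ)/def2-TZVP//B3LYP-D3(BJ)/def2-SVP in the gas phase that comes to 17.6 kcal/mol. The blind forecast of 19.0 kcal/mol for the barrier in free energy (harmonic, 1 atm) above the minimum at the reactant end of the path at PBE0-D3(BJ)/def2-TZVP//B3LYP-D3(BJ)/def2-SVP in the gas phase was 1.4 kcal/mol too high, which counts as a hit.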